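I start at the reactant end, with every bond as drawn on the left. I write the step down: `c1ccc([CH:7]=[N+:8]=[N-:5])cc1.C[C:2]#[C:1]c1ncco1>>C[C:2]1=[C:1](c2ncco2)[C@H:7](c2ccccc2)[N:8]=[N:5]1`.

As drawn, from left to right, this step is a 1,3-dipolar cycloaddition of a diazo compound to an alkyne.

I read the left side. C7 carries a hydrogen and the phenyl ring. C7 is double-bonded to N8, and N8 is double-bonded to N5. N8 bears the formal plus charge and N5 the formal minus charge. That gives me a chain of three atoms: C7, N8, N5. Its two ends are C7 and N5.

Now the partner. C1 and C2 share a triple bond. C2 carries a methyl group. C1 carries a five-membered ring with one oxygen and one nitrogen, attached through the carbon between those two. That ring is drawn alike on both sides.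

Now the right side. It holds a new ring, and I walk around it: C7, C1, C2, N5, N8 and back to C7. Two bonds form: C7-C1 and N5-C2. So each end of the chain finds one carbon of the triple bond. C7-N8 drops to a single bond. C1-C2 is triple on the left and double on the right. On the right, C7 has four single bonds: to its hydrogen, to the phenyl ring, to C1 and to N8. I commit to that bookkeeping and move on.

The path has a single stage. Now I need energies and bond orders. What follows is electronic energy at B3LYP-D3(BJ)/def2-SVP in the gas phase, with each barrier counted from the complex of the two partners, wherever nothing else is named. Bond orders are Wiberg bond orders in the IAO basis.

I walk the path from the reactant end and keep my eyes on C7-C1 and N5-C2. In the calculation, once 25% of the stretch of the path in which the bonds change lies behind, the electronic energy at B3LYP-D3(BJ)/def2-SVP in the gas phase has come to 17.2 kcal/mol above the complex of the two partners; C7-C1 measures 2.36 Å (bond order 0.18), N5-C2 measures 2.38 Å (0.17).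

Where does the transition state lie? The transition state lies at 34% of the stretch of the path in which the bonds change.

How high does it stand? The climb comes out as a barrier of 18.1 kcal/mol at B3LYP-D3(BJ)/def2-SVP in the gas phase, in electronic energy, above the complex of the two partners. Beside it stands a barrier of 19.6 kcal/mol at ωB97M-V/def2-TZVP//B3LYP-D3(BJ)/def2-SVP in the gas phase, in electronic energy, above the complex of the two partners.

How far have the forming bonds come there? The two forming bonds have made 26% of their change in bond order at the transition state, on average: by that measure (under 40% early, over 60% late) it is early; where it lies on the way, in per cent of the stretch, is another measure.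

Then I return to C7-C1 and N5-C2. Next on the path, once 74% of the stretch of the path in which the bonds change lies behind, the electronic energy at B3LYP-D3(BJ)/def2-SVP in the gas phase has come to 5.8 kcal/mol below the complex of the two partners; C7-C1 measures 1.78 Å (bond order 0.81), N5-C2 measures 1.85 Å (0.75).

And now, from the point at 74% of that stretch the energy has 38.2 kcal/mol yet to fall to the minimum at the product end of the path. The calculation gives a -44.0 kcal/mol reaction energy at B3LYP-D3(BJ)/def2-SVP in the gas phase, in electronic energy, between the minima at the two ends of the path.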